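In the reactant of the step `CC[C@:6]1(C(=O)N(C)C)[CH2:4][C:9](=O)[O:3]1>>CC[C:6](C(=O)N(C)C)=[O:3].O=[C:9]=[CH2:4]`, C6 bears an ethyl group and a dimethylamide group, C4 is a methylene carbon, and C9 carries a carbonyl oxygen. As drawn, from left to right, this step is a [2+2] cycloreversion of a beta-lactone to a ketene and a carbonyl compound. The reactant, `CC[C@:6]1(C(=O)N(C)C)[CH2:4][C:9](=O)[O:3]1`, contains a four-membered ring. Its oxygen O3 is bonded to C6 and to the carbonyl carbon C9, and its methylene carbon C4 links C9 to C6. As drawn, C6 is a stereocentre: its four partners are O3, C4, the ethyl carbon and the amide carbonyl carbon. On the product side stand two separate molecules. One is `CC[C:6](=[O:3])C(=O)N(C)C`, a ketone whose carbonyl carbon C6 lies between the ethyl group and the dimethylamide group, with O3 as its carbonyl oxygen. The other is ketene, `[CH2:4]=[C:9]=O`, built from C4, C9 and the carbonyl oxygen of C9. Two bonds of the ring break: C4-C6 breaks, and O3-C9 breaks. C6-O3, a single bond in the reactant, rises to a double bond. C4-C9, also a single bond in the reactant, rises to a double bond. The stereocentre at C6 is gone in the product, where C6 has three partners. Only the level of the energy changes: the geometries are those of B3LYP-D3(BJ)/def2-SVP; a reaction energy is the difference between the separate, relaxed molecules of the two sides; all energies are electronic energies in the gas phase. From B3LYP-D3(BJ)/def2-SVP to B3LYP-D3(BJ)/def2-TZVP this step's reaction energy goes from 29.8 kcal/mol to 23.6 kcal/mol; the shift is -6.2 kcal/mol. In this class, with 167 steps counted, the shift has its median at -5.9 kcal/mol; -7.3 kcal/mol to -5.4 kcal/mol holds eight of ten; this step, one of those counted, lies inside that span. With a further step of this class in hand, the estimate of the reaction energy at B3LYP-D3(BJ)/def2-TZVP is the value at B3LYP-D3(BJ)/def2-SVP less 5.9 kcal/mol, usually to within 1.4 kcal/mol, that span's farthest reach from its median; the margin is on the shift between the two levels alone, not on how accurate either level is. Applied to this step, the rule turns 29.8 kcal/mol into 23.9 kcal/mol (less 5.9 kcal/mol), where B3LYP-D3(BJ)/def2-TZVP gives 23.6 kcal/mol; 0.3 kcal/mol apart, inside the margin.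

How often such an estimate holds was counted on some computed cases of the class; for further cases it may hold less often.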